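`[CH2:7]=[O+:3][O-:9].CS(=O)(=O)[C:5](C)=[CH2:2]>>CS(=O)(=O)[C:5]1(C)[CH2:7][O:3][O:9][CH2:2]1`

`[CH2:7]=[O+:3][O-:9].CC(=O)[C:5](C)=[CH2:2]>>CC(=O)[C:5]1(C)[CH2:7][O:3][O:9][CH2:2]1`

The pair shown is made of two reactions of a single class: from left to right as drawn, a 1,3-dipolar cycloaddition of a carbonyl oxide to an alkene each time.

The single change between the two structures is the group on C5: the methylsulfonyl member carries a methylsulfonyl group there, joined through its sulfur, and the acetyl member carries an acetyl group, joined through its carbonyl carbon. The left-hand side of each reaction holds two separate molecules. One is the carbonyl oxide, the three-atom chain C7, O3, O9, with a formal positive charge on O3 and a formal negative charge on O9. The other is the alkene, with its double bond between C5 and the methylene carbon C2. The right-hand side holds one molecule, a five-membered ring of C5, C7, O3, O9 and C2, with both formal charges gone. Two bonds are new in it: C7-C5 and O9-C2. C7-O3 drops to a single bond, and C5-C2 drops to a single bond. The changed group sits directly on C5, an atom whose bonds change, on both sides of the reaction: on an alkene carbon on the left-hand side and on a ring carbon on the right-hand side, where C5 is bonded to both C7 and C2.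

The structures of reactants and products were optimised once, in the gas phase, and both media use them; two reaction energies within 1.0 kcal/mol of each other are too close to call; otherwise the more negative one is named as the lower; only the medium changes; the reaction energies stay electronic and at B3LYP-D3(BJ)/def2-SVP; a reaction energy is, for both members, the difference between the separate, relaxed molecules of the two sides, left-hand side subtracted from right-hand side.

In the gas phase the methylsulfonyl member shows a reaction energy of -69.1 kcal/mol, the acetyl member one of -62.8 kcal/mol; the difference comes to 6.3 kcal/mol, and the lower value belongs to the methylsulfonyl member.

In a conductor-like polarizable continuum model of acetonitrile the reaction energy of the methylsulfonyl member is -63.5 kcal/mol and that of the acetyl member -58.3 kcal/mol, so that the methylsulfonyl member lies 5.2 kcal/mol lower.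

Subtracting the methylsulfonyl member's reaction energy from the acetyl member's gives the energy of a formal exchange: the acetyl member's reaction forwards, the methylsulfonyl member's backwards.

On going from the gas phase to the conductor-like model of acetonitrile the reaction energy of the methylsulfonyl member shifts by +5.6 kcal/mol, the one of the acetyl member by +4.5 kcal/mol; the difference between the two changes by 1.1 kcal/mol, from +6.3 kcal/mol to +5.2 kcal/mol.

Within the class (196 counted pairs from 175 reactions), by size, reaction energies shift by 4.6 kcal/mol in the median and differences change by 0.6 kcal/mol; eight in ten differences change by no more than 1.1 kcal/mol; of 136 pairs with a lower member in the gas phase, that member is still the lower in the conductor-like model of acetonitrile in 127, the other one in none, and the call is too close in 9; this pair was itself counted.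

For a pair of the class that was not counted, take the difference in the conductor-like model of acetonitrile to be its value in the gas phase: within 1.1 kcal/mol of that value eight times out of ten; in 127 of the 136 ranked pairs the lower member stays the same; single reaction energies are shifted at least twice as much, 4.6 kcal/mol against 0.6 kcal/mol in the median; what is measured is the change of medium, not the error of the continuum model.

In this pair the difference changes by 1.1 kcal/mol, within the rule's 1.1 kcal/mol; in the gas phase as in the conductor-like model of acetonitrile, the lower reaction energy belongs to the methylsulfonyl member.

How often such an estimate holds was counted on some computed cases of the class; for further cases it may hold less often.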